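The 3,5-difluorophenyl member: `CC(C)(C)[S@:5](=[O:3])[S:2][CH2:8]c1cc(F)cc(F)c1>>CC(C)(C)[S:5][OH:3].Fc1cc(F)cc([CH:8]=[S:2])c1`

The methoxymethyl member: `COC[CH2:8][S:2][S@:5](C(C)(C)C)=[O:3]>>COC[CH:8]=[S:2].CC(C)(C)[S:5][OH:3]`

As drawn, from left to right, either reaction is a syn elimination of a thiosulfinate over five centres, giving a thiocarbonyl compound and a sulfenic acid.

Same in both: a tert-butyl group on S5, S5 double-bonded to O3 and singly bonded to S2, S2 bonded to C8, and C8 carrying H8 plus one further hydrogen. Bond changes, also shared: H8-O3 forms, H8-C8 breaks, S2-S5 breaks. C8-S2 rises to a double bond and S5-O3 drops to a single bond. H8, C8, S2, S5 and O3 make up the ring of five atoms at the transition state.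

The one thing that differs is the group on C8. That puts it directly on a reacting atom, the carbon that gives up H8 and keeps S2. In the 3,5-difluorophenyl member, C8 is attached to a benzene ring with two fluorines, both meta to the ring carbon that holds C8. In the methoxymethyl member, C8 is attached to a methylene carbon whose oxygen carries a methyl group. The methoxy oxygen stands two bonds from C8, each fluorine four.

Products: S5 ends up in tert-butyl sulfenic acid, with O3 on S5 and the former H8 on O3, identical for both members. The other product is a thioaldehyde, C8 double-bonded to S2, with its remaining hydrogen and the varied group still attached: an aryl thioaldehyde from the 3,5-difluorophenyl member, an aliphatic one with a methoxy oxygen from the methoxymethyl member.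

Which barrier is the lower is said only for gaps over 1.0 kcal/mol; the level and the medium stay the same throughout: B3LYP-D3(BJ)/def2-SVP, in the gas phase; both kinds of energy are computed on one set of geometries, optimised at B3LYP-D3(BJ)/def2-SVP, with the harmonic frequencies from there; for either member a barrier is the height above the reactant at its lowest located minimum; a free energy here means 298.15 K and an ideal gas at 1 atm for every molecule.

The 3,5-difluorophenyl member's barrier stands at 14.5 kcal/mol and the methoxymethyl member's at 18.4 kcal/mol in electronic energy; between the two lies a gap of 3.9 kcal/mol, the 3,5-difluorophenyl member being the lower.

The 3,5-difluorophenyl member comes to a barrier of 11.5 kcal/mol in free energy, the methoxymethyl member to one of 14.7 kcal/mol; the 3,5-difluorophenyl member's is the lower by 3.2 kcal/mol.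

The barriers move by -3.0 kcal/mol for the 3,5-difluorophenyl member and by -3.7 kcal/mol for the methoxymethyl member between electronic energy and free energy; taken as the methoxymethyl member's barrier less the 3,5-difluorophenyl member's, the gap is +3.9 kcal/mol in electronic energy and +3.2 kcal/mol in free energy, a move of 0.7 kcal/mol.

For the 79 pairs counted in this class, which 61 reactions make up, a gap moves by 0.4 kcal/mol in the median where a barrier moves by 3.1 kcal/mol (sizes alone), and by 0.7 kcal/mol or less in eight pairs of ten; counted over the 40 pairs whose gap is called in electronic energy: the same order in free energy in 31, the other order in none, too close to call in 9; this pair is among those counted.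

With a further pair of the class in view, take the gap in electronic energy as the estimate of the gap in free energy, usually to within 0.7 kcal/mol; the barriers themselves move at least twice as far: 3.1 kcal/mol in the median against 0.4 kcal/mol; none of these numbers says how accurate the harmonic treatment is.

This pair's own move of the gap, 0.7 kcal/mol, lies within the 0.7 kcal/mol that covers eight cases of ten; and the order stands: the lower barrier is the 3,5-difluorophenyl member's in electronic energy and in free energy.

How often such an estimate holds was counted on some computed cases of the class; for further cases it may hold less often.

Oxidised sulfur needs a larger basis than def2-SVP. Outside that comparison, on the same geometries, the more reliable ωB97M-V/def2-TZVP gives electronic barriers of 23.9 kcal/mol for the 3,5-difluorophenyl member and 29.3 kcal/mol for the methoxymethyl member.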